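`FC(F)(F)c1cccc([C:4]#[N+:1][O-:7])c1.C[C:8](F)=[CH2:9]`

The forecaster thought that the trifluoromethyl group on the aryl ring would stand by as a spectator and do little to the reactivity of the C4 end. Let us put both molecules on the board and read what is drawn.

The step drawn here, read from left to right, is a 1,3-dipolar cycloaddition of a nitrile oxide to an alkene.

Partner A is `[O-:7][N+:1]#[C:4]c1cccc(C(F)(F)F)c1`, which bears N1, C4 and O7, and partner B is `[CH2:9]=[C:8](C)F`, which bears C8 and C9. In partner A, C4 carries the aryl ring and is joined to N1, and N1 carries O7. In partner B, C8 bears a methyl group and a fluorine, and C9 is the methylene end of the double bond. Two bonds form, C4-C9 and O7-C8, while C4-N1 drops to a double bond and C9-C8 drops to a single bond, so a ring of five atoms closes, made of C4, C9, C8, O7 and N1.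

Now we follow the reasoning from these drawings. The forecaster reasoned that the fluorine and the methyl group should polarize the double bond. It pictured C9 as the nucleophilic end of that bond, and it pictured C8 as the electrophilic end. It reasoned that the substitution on C8 would keep O7-C8 longer and less developed at the saddle than C4-C9. The forecaster reasoned that a fluorinated alkene with two groups on one carbon should sit near the upper part of the range it had in mind for the barrier. It concluded that both new bonds would still be distant from their final lengths at the saddle, and that the transition state would be early.

We turn to the calculation and start with the geometry. The optimised transition state has C4-C9 measuring 2.23 Å at the transition state. The forecast of 2.20 Å for C4-C9 came out 0.03 Å too short, which counts as a hit. On the oxygen side of the new ring the structure has O7-C8 measuring 2.42 Å. For this contact, the forecast of 2.42 Å for O7-C8 came out exactly right, which counts as a hit. The finished ring carries C4-C9 measuring 1.51 Å at the product end of the path and O7-C8 measuring 1.42 Å.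

Next we count the bonds by order as well as by length. For that, by bond order is meant the Wiberg bond order in the IAO basis, by charge the IAO charge, at B3LYP-D3(BJ)/def2-SVP. The two new contacts show a bond order of 0.29 for C4-C9 at the transition state and a bond order of 0.17 for O7-C8. The three bonds already drawn in the partners show a bond order of 2.06 for C4-N1, a bond order of 1.60 for C9-C8 and a bond order of 1.42 for O7-N1. C4-C9 stands at 29% of its change in bond order, and O7-C8 stands at 17% of its change in bond order. On average the two forming bonds stand at 23% of their change in bond order. On the look of the transition state, the blind forecast that the transition state would be early holds: the transition state is early. Along the path the bonds change in one stage.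

A word on energies now: unless something else is named, an energy here is an electronic energy at ωB97M-V/def2-TZVP on geometries from B3LYP-D3(BJ)/def2-SVP in the gas phase, and a barrier is counted from the separated molecules. Which pairing of frontier orbitals lies closer across the two partners? The gap from the HOMO of partner A to the LUMO of partner B at B3LYP-D3(BJ)/def2-SVP, 7.3 eV, is larger than the gap from the HOMO of partner B to the LUMO of partner A at B3LYP-D3(BJ)/def2-SVP, 4.9 eV. At the saddle point we then look at the charge on each partner. Partner B has given up 0.07 e of charge at the transition state, and partner A has taken up 0.07 e of charge at the transition state.

Let us fix the two ends of the step on the board. Between the two sides the calculation has a reaction energy of -58.8 kcal/mol in electronic energy between the separate, relaxed molecules of the two sides at ωB97M-V/def2-TZVP//B3LYP-D3(BJ)/def2-SVP in the gas phase. Now we split the climb into the cost of distorting each partner and the interaction between the distorted partners. The 17.9 kcal/mol of electronic energy to distort partner A, the 4.7 kcal/mol of electronic energy to distort partner B and the electronic interaction energy of -13.5 kcal/mol between them add up to the barrier of 9.1 kcal/mol in electronic energy above the separated molecules at B3LYP-D3(BJ)/def2-SVP in the gas phase. Last on the board comes the number that we set out to estimate. For the saddle point the calculation gives a barrier of 14.1 kcal/mol in electronic energy above the separated molecules at ωB97M-V/def2-TZVP//B3LYP-D3(BJ)/def2-SVP in the gas phase. The blind forecast of 15.0 kcal/mol for the barrier in electronic energy above the separated molecules at ωB97M-V/def2-TZVP//B3LYP-D3(BJ)/def2-SVP in the gas phase came out 0.9 kcal/mol too high, which counts as a hit.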